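Exam question: trace the step `Cl[C:4]#[N+:9][N-:8]c1ccccc1.CN(C)C(=O)[C:2]#[N:7]>>CN(C)C(=O)[c:2]1[n:8](-c2ccccc2)[n:9][c:4](Cl)[n:7]1` along its path, from the drawn structures through the transition state and on toward the ring that it builds.

The ring of atoms in which the bonds change has five members: C4, N9 and N8 come from `Cl[C:4]#[N+:9][N-:8]c1ccccc1`, and C2 and N7 come from `CN(C)C(=O)[C:2]#[N:7]`. The chain in the chlorine-bearing reactant runs from C4, which bears the chlorine, through N9, which bears the formal positive charge, to N8, which bears the formal negative charge and the phenyl group. C4 and N9 are joined by a triple bond, and N9 and N8 by a single bond. In the other reactant a triple bond joins C2 to N7, and C2 also bears the carbonyl carbon of the dimethylamide group. Neither reactant holds this ring, so two new bonds are needed to close it. C4-N7 forms between the chlorine-bearing carbon and the nitrogen of the cyano group. N8-C2 forms between the phenyl-bearing nitrogen and the carbon of the cyano group. In the product as drawn, the chlorine stays on C4, the phenyl group stays on N8 and the dimethylamide group stays on C2, while N7 and N9 carry no substituent. C4-N9 and N7-C2 are drawn as triple bonds on the left of the arrow and as ring bonds on the right.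

The step drawn here, read from left to right, is a 1,3-dipolar cycloaddition of a nitrile imine to a cyano group. The path runs in one stage.

By bond order is meant the Wiberg bond order in the IAO basis, by charge the IAO charge. Unless something else is named, an energy here is an electronic energy at B3LYP-D3(BJ)/def2-SVP in the gas phase and a barrier is counted from the complex of the two partners.

The atoms to watch are C4 and N7, and N8 and C2: once 3% of the stretch of the path in which the bonds change lies behind, the electronic energy at B3LYP-D3(BJ)/def2-SVP in the gas phase has come to 5.5 kcal/mol above the complex of the two partners; C4-N7 measures 2.45 Å (bond order 0.09), N8-C2 measures 2.59 Å (0.06).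

Where does the transition state lie? 28% of the stretch of the path in which the bonds change lies before the transition state.

How high does it stand? The climb comes out as a 7.6 kcal/mol barrier in electronic energy above the complex of the two partners at B3LYP-D3(BJ)/def2-SVP in the gas phase. Beside it stands a 9.7 kcal/mol barrier in electronic energy above the complex of the two partners at ωB97M-V/def2-TZVP//B3LYP-D3(BJ)/def2-SVP in the gas phase.

How far have the forming bonds come at the transition state? At the transition state the two forming bonds stand, on average, at 17% of their change in bond order; under 40% counts as early and over 60% as late, so it is early; the per cent of the stretch measures something else, the place on the way.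

Look again at C4-N7 and N8-C2: once 49% of the stretch of the path in which the bonds change lies behind, the electronic energy at B3LYP-D3(BJ)/def2-SVP in the gas phase has come to 2.8 kcal/mol above the complex of the two partners; C4-N7 measures 1.87 Å (bond order 0.56), N8-C2 measures 2.11 Å (0.38).

The path goes on beyond the point at 49% of that stretch: the energy there is still 77.4 kcal/mol above the minimum at the product end of the path. The calculation gives the step a reaction energy that comes to -74.6 kcal/mol in electronic energy between the minima at the two ends of the path at B3LYP-D3(BJ)/def2-SVP in the gas phase.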